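Let us begin with what stands on the board. On the left we have `C1CC[S:3]C1`, a saturated five-membered ring in which S3 has two ring carbons as its only neighbours. Beside it we have `[O:4]=[C:6]([O:1][OH:7])c1ccc(Cl)cc1`, a benzene ring with a chlorine atom para to C6. C6 carries O4 as a carbonyl oxygen and is also bonded to O1. O1 is joined to O7, the outer oxygen of the peroxide unit, and O7 holds H7. We write the whole step as `C1CC[S:3]C1.Clc1ccc([C:6](=[O:4])[O:1][OH:7])cc1>>C1CC[S:3](=[O:7])C1.Clc1ccc([C:6]([OH:4])=[O:1])cc1`.

The step drawn here, read from left to right, is an oxidation of a sulfide or thiophene at sulfur by a peracid.

We can read the bookkeeping straight off the drawing. S3-O7 forms and H7-O4 forms, while O7-H7 breaks and O7-O1 breaks. On the carboxyl side, C6-O4 drops to a single bond and O1-C6 rises to a double bond. So O7 passes from O1 to S3, and H7 passes from O7 to O4.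

What would someone holding only these structures say? The forecaster reasoned that S3 would attack O7, that O7-O1 would break and that H7 would cross to O4 in a single stage. It expected one saddle and no intermediate-like region. At the saddle the proton should still sit on O7, and its jump to O4 should largely complete beyond that point. The forecaster concluded that O7-O1 would change before O7-H7. The forecaster judged that O7-O1 would have to stretch on the way to the saddle while S3-O7 would stay long; it concluded that the transition state would be central. The forecaster reasoned that sulfides should be oxidised readily by peracids even in the cold, and it guessed a barrier to match.

Now we walk along the path. Barriers are counted from the complex of the two partners; unless something else is named they are given in electronic energy, in the gas phase, at B3LYP-D3(BJ)/def2-SVP. Bond orders are Wiberg bond orders in the IAO basis.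

Let us put a finger on S3-O7 and O7-O1: at 26% of the stretch of the path in which the bonds change the electronic energy at B3LYP-D3(BJ)/def2-SVP in the gas phase is 12.0 kcal/mol above the complex of the two partners, with S3-O7 at 2.30 Å (bond order 0.32), H7-O4 at 1.72 Å (0.11), O7-H7 at 0.99 Å (0.74), O7-O1 at 1.71 Å (0.64).

Where is the saddle? The transition state comes at 35% of the stretch of the path in which the bonds change. The blind forecast that the transition state would be central does not hold: judged by how far the bond changes have come, the transition state is early.

How high is it? In the calculation the saddle comes with a 12.4 kcal/mol barrier in electronic energy above the complex of the two partners at B3LYP-D3(BJ)/def2-SVP in the gas phase. Beside it stands an 18.7 kcal/mol barrier in electronic energy above the complex of the two partners at ωB97M-V/def2-TZVP//B3LYP-D3(BJ)/def2-SVP in the gas phase. On the height, the blind forecast of 13.0 kcal/mol for the barrier in electronic energy above the complex of the two partners at B3LYP-D3(BJ)/def2-SVP in the gas phase was 0.6 kcal/mol too high, which counts as a hit.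

In what sequence do the peroxide bond and the bond to the proton go? O7-O1 reaches half of its change at 39% of the stretch of the path in which the bonds change, and O7-H7 reaches half of its change at 91% of that stretch. The blind forecast that O7-O1 would change before O7-H7 along the path holds: along the path O7-O1 changes before O7-H7. For the proton itself, along the path H7-O4 and O7-H7 change together. As to the profile, the blind forecast that the path would run in one stage holds: the path has a single stage.

Then we look at H7-O4 and O7-H7: at 100% of the stretch of the path in which the bonds change the electronic energy at B3LYP-D3(BJ)/def2-SVP in the gas phase is 17.4 kcal/mol below the complex of the two partners, with S3-O7 at 1.60 Å (bond order 1.06), H7-O4 at 1.09 Å (0.61), O7-H7 at 1.48 Å (0.24), O7-O1 at 2.34 Å (0.02).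

At 100% of that stretch the path is not yet at its end: the energy there lies 25.3 kcal/mol above the minimum at the product end of the path. Overall we have a reaction energy of -42.7 kcal/mol in electronic energy between the minima at the two ends of the path at B3LYP-D3(BJ)/def2-SVP in the gas phase. A basis as small as def2-SVP describes oxidised sulfur poorly. For steps of this kind the more reliable ωB97M-V/def2-TZVP puts the reaction energy about 10 kcal/mol lower than B3LYP-D3(BJ)/def2-SVP does, which would make it about -53 kcal/mol for this step.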